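Groups at the reacting atoms, straight off the drawing `C[B:4](C)[C@H:8]1[CH:3]=[CH:6][CH:5]=[C:2]1c1c(F)c(F)c(F)c(F)c1F>>C[B:4](C)[C@@:2]1(c2c(F)c(F)c(F)c(F)c2F)[CH:8]=[CH:3][CH:6]=[CH:5]1`: C8 carries the dimethylboryl group through B4, plus one hydrogen, and its ring neighbour C2 carries a pentafluorophenyl group and no hydrogen. As drawn, from left to right, this step is a [1,5]-sigmatropic shift of a boryl group around a cyclopentadiene ring.

The reactant's ring has five carbons and two double bonds. Going round it: C8, C3, C6, C5, C2, back to C8. So C8 is the one saturated ring carbon, with four different substituents: boron, hydrogen, C3 and C2. C6-C3 and C2-C5 are the double bonds of the reactant; C8-C3 and C5-C6 are single. C3, C6 and C5 each carry one hydrogen and take on no new substituent. Boron has three carbon neighbours: two methyl groups and C8. Five fluorines fill the remaining positions of the aryl ring, which is attached to C2 through one of its carbons.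

Now the changes. B4-C8 breaks and B4-C2 forms, so boron changes its ring carbon, with both methyl groups staying on it. In the ring, C6-C3 drops to a single bond and C2-C5 drops to a single bond. C8-C3 rises to a double bond and C5-C6 rises to a double bond. The ring bond between C2 and C8 is single on both sides of the arrow. Every hydrogen stays on its carbon.

New in the product: C2 is the saturated ring carbon, bearing both boron and the pentafluorophenyl group, and C8 is a doubly bonded ring carbon with its hydrogen.

Electronic energies in the gas phase, barriers from the reactant at its lowest located minimum; both levels on geometries from B3LYP-D3(BJ)/def2-SVP. Between M06-2X/def2-TZVP and ωB97M-V/def2-TZVP this step's barrier moves by -0.3 kcal/mol: from 7.5 kcal/mol to 7.2 kcal/mol. The 38 steps of its class computed alike show +0.7 kcal/mol in the median for that change, eight of ten between 0.0 kcal/mol and +0.9 kcal/mol: this step lies under the lower end of that span. A next step of this class computed alike: its barrier at M06-2X/def2-TZVP plus the class's median, give or take 0.7 kcal/mol, is what to expect at ωB97M-V/def2-TZVP: it held in eight of ten or more of these steps. This step's own sum, 8.2 kcal/mol, misses its barrier at ωB97M-V/def2-TZVP by 1.0 kcal/mol: more than the allowance; with nothing added the two barriers lie 0.3 kcal/mol apart; this step is one of the 38 steps counted.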